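`C[C:8]#[N+:4][O-:9].COC[C:7]#[CH:3]>>COC[c:7]1[c:8](C)[n:4][o:9][cH:3]1`

`CC[C:8]#[N+:4][O-:9].COC[C:7]#[CH:3]>>CC[c:8]1[n:4][o:9][cH:3][c:7]1COC`

Taken from left to right as drawn, each of the two reactions is a 1,3-dipolar cycloaddition of a nitrile oxide to an alkyne.

Single change between the two: the methyl member has a methyl group on C8, the ethyl member an ethyl group on C8. Left-hand side of each: a nitrile oxide and an alkyne. In the nitrile oxide, C8 is triple-bonded to N4, N4 carries the positive formal charge and is bonded to O9, and O9 carries the negative one. In the alkyne, C7 is triple-bonded to C3; C7 bears the methoxymethyl group and C3 a hydrogen. Right-hand side of each: one molecule with a five-membered ring, running C7, C8, N4, O9, C3 and back to C7. Two bonds are new there, in both members: C8-C7 forms and O9-C3 forms. Gone are the two triple bonds and the two formal charges; C8 and N4 stay bonded as ring neighbours, as do C7 and C3, and no pair of atoms ends up unbonded. The changed group sits directly on C8, an atom whose bonds change, on both sides. On the left-hand side its neighbour there is N4; on the right-hand side C8 stands in the ring between N4 and C7, with the group outside the ring. In the ethyl member, the group's end carbon lies two bonds from C8.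

A reaction energy is, for both members, the difference between the separate, relaxed molecules of the two sides, left-hand side subtracted from right-hand side; a difference of 1.0 kcal/mol or less is too close to call; above that, the lower reaction energy is the more negative or less positive one; the four numbers rest on the structures optimised in the gas phase; only the medium changes; the reaction energies stay electronic and at B3LYP-D3(BJ)/def2-SVP.

Taken in the gas phase, the reaction energy is -82.2 kcal/mol in the methyl member's case and -83.1 kcal/mol in the ethyl member's: too close to call, the difference being 0.9 kcal/mol.

The methyl member's reaction energy in a conductor-like polarizable continuum model of acetonitrile amounts to -79.5 kcal/mol, the ethyl member's to -80.6 kcal/mol: a difference of 1.1 kcal/mol, and the ethyl member lies lower.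

The ethyl member's reaction energy less the methyl member's equals the energy of an exchange on paper, in which the ethyl member's reaction runs forwards and the methyl member's backwards.

From the gas phase to the conductor-like model of acetonitrile, +2.7 kcal/mol is the shift of the methyl member's reaction energy and +2.5 kcal/mol that of the ethyl member's; the difference was -0.9 kcal/mol and becomes -1.1 kcal/mol: a change of 0.2 kcal/mol.

For 101 counted pairs from 82 reactions of the class, by size, reaction energies shift by 2.1 kcal/mol in the median and differences change by 0.4 kcal/mol; eight in ten differences change by no more than 0.9 kcal/mol; for the 61 pairs that can be ranked in the gas phase, the ranking in the conductor-like model of acetonitrile is the same in 55, reversed in none and too close to call in 6; the pairs counted for the class include this pair.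

On a further pair from this class, take the difference in the conductor-like model of acetonitrile to be its value in the gas phase: within 0.9 kcal/mol of that value eight times out of ten; in 55 of the 61 ranked pairs the lower member stays the same; a difference changes by 0.4 kcal/mol in the median, a reaction energy on its own shifts by 2.1 kcal/mol: at least twice as much; the counts compare one setting with the other and give no verdict on the continuum model.

In this pair the difference changes by 0.2 kcal/mol, within the rule's 0.9 kcal/mol; no ranking can be given in the gas phase; in the conductor-like model of acetonitrile the ethyl member is the lower.

How often such an estimate holds was counted on some computed cases of the class; for further cases it may hold less often.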